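The bonds to be made and broken, named by their atom labels, stand in the drawn reaction `FC(F)(F)[C:4]#[N+:5][N-:2]c1ccccc1.C[CH:6]=[O:7]>>C[C@@H:6]1[N:2](c2ccccc2)[N:5]=[C:4](C(F)(F)F)[O:7]1`. The step drawn here, read from left to right, is a 1,3-dipolar cycloaddition of a nitrile imine to a carbonyl group. C4-O7 and N2-C6 are the two bonds that form. One molecule, `FC(F)(F)[C:4]#[N+:5][N-:2]c1ccccc1`, is the nitrile imine: C4 carries a trifluoromethyl group and is drawn with a triple bond to N5, N5 bears a formal positive charge, and N2, with a formal negative charge, carries a phenyl group. Its partner, `C[CH:6]=[O:7]`, is acetaldehyde: C6 carries a methyl group and a hydrogen and is double-bonded to O7. The new bond C4-O7 links the carbon end of the nitrile imine to the carbonyl oxygen, and the new bond N2-C6 links its phenyl-bearing nitrogen end to the carbonyl carbon. The drawing has no bond that breaks outright: O7-C6 drops to a single bond, and C4-N5, triple on the left of the arrow, is double on the right. The product is `C[C@H:6]1[O:7][C:4](C(F)(F)F)=[N:5][N:2]1c1ccccc1`, and it is drawn with no formal charges. Its ring has five atoms, in the sequence C6, N2, N5, C4, O7. C6, bonded there to O7, N2, the methyl group and a hydrogen, is a stereocentre drawn with one configuration. The geometries are those optimised in the gas phase, and a solvent model enters by single-point energies on them; a barrier is counted from the separated molecules; the level is B3LYP-D3(BJ)/def2-SVP throughout, and the kind of energy is electronic. This step's barrier stands at 3.5 kcal/mol in the gas phase and at 5.0 kcal/mol in a conductor-like polarizable continuum model of toluene; the shift with the change of medium is +1.5 kcal/mol. With 54 steps of this class counted, the median of the shifts is +1.6 kcal/mol, and +1.0 kcal/mol to +2.1 kcal/mol is the span of eight in ten; this step is one of the counted; it lies within that span. As for a further step of this class, add 1.6 kcal/mol to its barrier in the gas phase to estimate the one in the conductor-like model of toluene, plus or minus 0.6 kcal/mol (so far does the span reach from its median); the margin takes up the spread of the shift: how near a continuum model comes to a real solvent is another matter. This step's barrier by the rule is 3.5 kcal/mol plus 1.6 kcal/mol, which is 5.1 kcal/mol, and the calculation in the conductor-like model of toluene has 5.0 kcal/mol; the gap, 0.1 kcal/mol, lies inside the margin; the barrier in the gas phase, left as it is, lies 1.5 kcal/mol from the value computed in the conductor-like model of toluene.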